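Starting from the drawing of `C[C:6]1=[CH:5][C@H:4](Br)[O:8]1`: C4 carries a bromine and one hydrogen and is a stereocentre, C5 carries one hydrogen, C6 carries a methyl group, and O8 is bonded to both C4 and C6. The molecule is a four-membered ring of one oxygen and three carbons, with one double bond in the ring. On the other side stands `C[C:6](/[CH:5]=[CH:4]/Br)=[O:8]`, an open chain. As drawn, from left to right, this step is a four-electron ring opening of a 2H-oxete. O8-C4 breaks, and the ring opens. C6-C5 drops to a single bond. C5-C4 rises to a double bond. O8-C6 rises to a double bond. No bond forms between atoms that were unconnected on the left. The product is a methyl ketone with C6 as its carbonyl carbon, and C4 is now an alkene carbon at the chain's end, bearing the bromine and one hydrogen. On this side C4 is no stereocentre; the new double bond is drawn trans, with the bromine and C6 on opposite sides of it. Electronic energies in the gas phase are used throughout; a reaction energy is the difference between the reactant and the product, each at its lowest located minimum; both levels are run on one set of geometries, from B3LYP-D3(BJ)/def2-SVP. The reaction energy of this step is -27.3 kcal/mol at B3LYP-D3(BJ)/def2-SVP, -23.3 kcal/mol at ωB97M-V/def2-TZVP: the reaction energy shifts by +4.0 kcal/mol. In this class, with 319 steps counted, the median shift is +4.3 kcal/mol and eight of ten fall between +2.6 kcal/mol and +5.8 kcal/mol; this step, one of those counted, lies inside that span. Given a further step of the class, its reaction energy at B3LYP-D3(BJ)/def2-SVP plus 4.3 kcal/mol stands for the one at ωB97M-V/def2-TZVP, usually to within 1.7 kcal/mol, as far as that span reaches from the median; it is the shift's spread that the margin measures: how near either level comes to the true value is another matter. Worked on this step, -27.3 kcal/mol plus 4.3 kcal/mol makes -23.0 kcal/mol; at ωB97M-V/def2-TZVP the calculation gives -23.3 kcal/mol; the difference, 0.3 kcal/mol, is inside the margin.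

How often such an estimate holds was counted on some computed cases of the class; for further cases it may hold less often.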